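On the board we have `C[C@@H:9]([CH:1]=[O:2])[C:7](N)=O>>C/[CH:9]=[CH:1]/[O:2][C:7](N)=O`. On the reactant side one carbon bearing a methyl group and a hydrogen also holds an aldehyde group and a primary amide group. On the product side we draw a propenyl group joined through oxygen to the amide carbon, a carbamate. O2-C7 forms and C9-C7 breaks, and the reacting atoms form a ring of four atoms at the transition state.

In e, and in the order reactant end of the path, transition state, product end, the labelled atoms bear these IAO charges, at B3LYP-D3(BJ)/def2-SVP: C7 0.43, 0.52, 0.58; C9 -0.20, -0.30, -0.18; C1 0.27, 0.19, 0.03; O2 -0.38, -0.41, -0.33. C9 is the carbon with the methyl group, placed between the aldehyde carbon and the amide carbon, and of the three places it is at the transition state that C9 is most negative: by 0.10 e against the reactant end of the path, by 0.12 e against the product end. Signs left aside, there is more charge on the labelled atoms at the transition state than at the reactant end of the path or at the product end.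

Bond by bond, the Wiberg order (IAO basis, at B3LYP-D3(BJ)/def2-SVP) at the reactant end of the path, the transition state, the product end: O2-C7 0.00, 0.41, 0.99; C9-C7 0.93, 0.32, 0.01; C9-C1 0.99, 1.38, 1.86; C1-O2 1.90, 1.44, 1.00. C9-C7 is the bond from the methyl-bearing carbon to the amide carbon, O2-C7 the bond from the aldehyde oxygen to that same amide carbon, and of the bonds that form or break, C9-C7, which breaks, has come furthest at the transition state, 67% of its change in bond order, and O2-C7, which forms, least, 41%. Over the bonds that form or break (O2-C7 and C9-C7), and not over those that only change their order, the synchronicity at the transition state comes to 0.76; at 1 all of them would have gone through the same share of their change in bond order. Reactant end of the path, transition state, product end: in that order, the sum of the Wiberg orders of the changing bonds that end at one atom: C9 (C9-C7 and C9-C1): 1.92, 1.70, 1.87, the transition state's the lowest of the three. Lowest at the transition state, by 0.10 or more against both ends, in 95, neither lowest nor highest by that much in 5, highest in 0: that is how the sum of the orders of an atom's changing bonds stands in every 100 labelled atoms, in the steps computed for this set as this one was, that have two or more such bonds and are more negative at the transition state than at either end of the path; C9 is among the 95 with the lowest sum at the transition state. For the passage of the amide group from carbon to oxygen the calculation gives us a barrier of 67.1 kcal/mol in electronic energy above the minimum at the reactant end of the path at ωB97M-V/def2-TZVP//B3LYP-D3(BJ)/def2-SVP in the gas phase.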